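`CC[N:4]=[N+:7]=[N-:6].COB(OC)[C:2]#[CH:5]`

An ethyl group sits on N4, the end of the azide `CC[N:4]=[N+:7]=[N-:6]` that bears a substituent; N7 in the middle carries the formal positive charge and N6, the bare end, the formal negative charge. In the alkyne `COB(OC)[C:2]#[CH:5]`, C2 bears a boron atom with two methoxy groups on it, and C5 at the other end of the triple bond bears a hydrogen. The reaction as drawn is `CC[N:4]=[N+:7]=[N-:6].COB(OC)[C:2]#[CH:5]>>CC[n:4]1[n:7][n:6][c:2](B(OC)OC)[cH:5]1`. The step drawn here, read from left to right, is a 1,3-dipolar cycloaddition of an azide to an alkyne. Two bonds form, N4-C5 and N6-C2, and they pair the ethyl-bearing nitrogen with the hydrogen-bearing carbon and the bare nitrogen with the boron-bearing carbon. C5-C2, a triple bond in the alkyne, and N4-N7 and N7-N6, both double in the azide, become ring bonds of `CC[n:4]1[n:7][n:6][c:2](B(OC)OC)[cH:5]1`. New in this product is a five-membered ring of three nitrogens and two carbons, drawn with no formal charge. Barriers from the complex of the two partners, in electronic energy, in the gas phase, on geometries optimised at B3LYP-D3(BJ)/def2-SVP. 16.3 kcal/mol at B3LYP-D3(BJ)/def2-SVP, 20.5 kcal/mol at ωB97M-V/def2-TZVP: this step's barrier moves by +4.2 kcal/mol between the two. The 34 steps of its class computed alike show +3.9 kcal/mol in the median for that change, eight of ten between +3.1 kcal/mol and +5.0 kcal/mol: this step lies inside that span. The barrier at ωB97M-V/def2-TZVP of a next step computed alike is estimated by its barrier at B3LYP-D3(BJ)/def2-SVP with the class's median added, give or take 1.1 kcal/mol: eight of ten or more of the counted steps lay inside. This step's own barriers, 16.3 kcal/mol at B3LYP-D3(BJ)/def2-SVP and 20.5 kcal/mol at ωB97M-V/def2-TZVP, differ by 4.2 kcal/mol; once the median is added the distance is 0.3 kcal/mol (the sum: 20.2 kcal/mol): within the allowance. This step is one of the 34 steps counted.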